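What can be trusted before any calculation is brought in? The drawing can. In `C/N=[C:10]1\[O:8][CH2:9][O:5][CH2:1]1` five atoms make the ring. C10 carries the doubly bonded nitrogen with its methyl group, and its ring neighbours are O8 and C1. C1 is a methylene group bonded to O5. C9 is a second methylene group, and it stands between the two ring oxygens, O5 and O8.

Three channels are drawn from this one reactant, and each has to be read with care. Channel 3 is `C/N=[C:10]1\[O:8][CH2:9][O:5][CH2:1]1>>C/N=[CH:10]/[CH:1]=[O:5].[O:8]=[CH2:9]`. C10-H1a forms, C1-H1a breaks, and O5-C9 and C10-O8 break as well. C1-O5 and C9-O8 each rise to a double bond. The ring is lost, and the product side has two molecules in one optimised structure.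

Channel 1 is `C/N=C1\OC[O:5][CH2:1]1>>C/N=C1\OC[O+:5]=[C-:1]1.[H][H]`. Both named hydrogens leave C1: C1-H1b and C1-H1a break, and H1b-H1a forms. C1-O5 rises to a double bond, the ring stays, and the drawn product has formal charges on O5 and C1.

Channel 2 is `C/N=C1/C[O:5][CH2:9][O:8]1>>C/N=C(/C[O+:5]=[CH-:9])[OH:8]`. Here the reacting carbon is C9: C9-H9 and C9-O8 break, O8-H9 forms, and O5-C9 rises to a double bond. The ring is lost, one molecule stands on the product side, and its formal charges sit on O5 and C9.

A drawing shows the two sides and nothing of the saddle point between them. A sceptic wants a measure before any talk of bonds at a saddle point, and here bond orders are Wiberg bond orders in the IAO basis, at B3LYP-D3(BJ)/def2-SVP on the data set's geometries. What has to be known, then? How long is each changing bond at each saddle point, how far has it come, and how high is each barrier?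

Begin with channel 3, where the reacting atoms form a ring of six atoms at the saddle point. The optimised structure has 1.23 Å for C10-H1a and 1.73 Å for C1-H1a and 1.53 Å for O5-C9 and 1.58 Å for C10-O8 at the transition state of channel 3. What share of each change do those lengths stand for? C10-H1a has made 66% of its change in bond order, and C1-H1a has made 76% of its change in bond order. For the two ring bonds, O5-C9 has made 24% of its change in bond order, and C10-O8 has made 37% of its change in bond order.

The same two questions go to channel 1. Three of the four named atoms form a ring at its saddle point, and a bond that changes lies outside it. The calculation finds 0.87 Å for H1b-H1a and 1.33 Å for C1-H1b and 1.77 Å for C1-H1a at the transition state of channel 1. On how far each has come: H1b-H1a has made 48% of its change in bond order, and C1-H1b has made 51% of its change in bond order. For the remaining bond, C1-H1a has made 58% of its change in bond order.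

Channel 2 has the same kind of ring among its named atoms, again with a changing bond outside it. Its saddle point has 1.18 Å for O8-H9 and 1.32 Å for C9-H9 and 2.09 Å for C9-O8 at the transition state of channel 2. And the shares? O8-H9 has made 49% of its change in bond order, and C9-H9 has made 48% of its change in bond order. For the ring bond at C9, C9-O8 has made 54% of its change in bond order.

Now the heights, and first the terms on which they are given. The level is ωB97X-D3/def2-TZVP in the gas phase and the energies are given in electronic energy, unless something else is named; a barrier is counted from the reactant as the data set optimised it. The energies at ωB97X-D3/def2-TZVP are those of the data set of Grambow, Pattanaik and Green; the set checked for each saddle point that the motion of the imaginary mode fits the bonds that change and reports no path followed down from any of them; bond orders, charges and any energy named at B3LYP-D3(BJ)/def2-SVP are ours, on the data set's geometries.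

How high, then, is each barrier? The three come out in rising order of the barrier in electronic energy at ωB97X-D3/def2-TZVP in the gas phase (above the reactant as the data set optimised it): channel 3, 85.8 kcal/mol, and channel 2, 86.5 kcal/mol, about the same; channel 1, 92.2 kcal/mol. What separates the channels named there? The barrier in electronic energy at ωB97X-D3/def2-TZVP in the gas phase (above the reactant as the data set optimised it) of channel 3 lies 6.4 kcal/mol below that of channel 1. The barrier in electronic energy at ωB97X-D3/def2-TZVP in the gas phase (above the reactant as the data set optimised it) of channel 3 and that of channel 2 lie 0.7 kcal/mol apart, which counts as about the same. No winner is named among these channels: the data set holds further channels from this reactant that are not told here.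

And how far apart do the two sides of each channel lie? The calculation places them in rising order of the reaction energy in electronic energy at ωB97X-D3/def2-TZVP in the gas phase (between the two sides as the data set optimised them): channel 3, 23.4 kcal/mol; channel 2, 65.6 kcal/mol; channel 1, 77.8 kcal/mol.

What, finally, tells the saddle points apart? Take one question at a time. Where does H1a stand between its two carbons in channel 3? C10-H1a at the transition state of channel 3, 1.23 Å, is shorter than C1-H1a, 1.73 Å. And the two ring bonds that break there? C10-O8 at the transition state of channel 3, 1.58 Å, is longer than O5-C9, 1.53 Å.

How do the bonds at H1a compare with those ring bonds in share of change? At the transition state of channel 3, C10-H1a is further along than O5-C9, and at the transition state of channel 3, C10-O8 is less advanced than C10-H1a. For the bond that H1a leaves, at the transition state of channel 3, O5-C9 is less advanced than C1-H1a, and at the transition state of channel 3, C10-O8 is less advanced than C1-H1a.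

Are the two hydrogens on C1 alike at the saddle point of channel 1? C1-H1b at the transition state of channel 1, 1.33 Å, is shorter than C1-H1a, 1.77 Å. How does the bond to H1b compare with the new bond it joins? C1-H1b and H1b-H1a are about equally far along at the transition state of channel 1.

Does any of the three saddle points stand nearer one side than the other? The transition state is central in all three channels.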